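`Cl[C:4]1=[C:1](Cl)[CH2:6][C:3](=[O:9])[CH2:7]1`

The carbonyl carbon C3 holds O9 and has a methylene group on each side, C6 and C7. Each methylene is joined to an alkene carbon that carries one chlorine: C6 to C1, and C7 to C4. C4 and C1 are the two ends of the ring's double bond. So the ketone `O=C1CC(Cl)=C(Cl)C1` is a five-membered ring, and its two halves are alike as drawn.

The reaction as drawn is `Cl[C:4]1=[C:1](Cl)[CH2:6][C:3](=[O:9])[CH2:7]1>>[O+:9]#[C-:3].Cl[C:4](=[CH2:7])[C:1](Cl)=[CH2:6]`. One molecule on the left gives two on the right: carbon monoxide, `[C-:3]#[O+:9]`, and the diene, `[CH2:7]=[C:4](Cl)[C:1](=[CH2:6])Cl`. C3 and O9 leave the ring as one unit, so C7-C3 and C6-C3 both break in the same step. The four carbons left behind make an open chain, C7, C4, C1, C6. In that chain C4-C1 drops to a single bond, and C7-C4 and C1-C6 each rise to a double bond. C6 and C7 end up as the methylene ends of the diene, and C1 and C4 are its two inner carbons. C3-O9 is a double bond in the ketone and a triple bond in carbon monoxide, drawn with a formal plus on O9 and a formal minus on C3. Every bond that changes order joins atoms that were already bonded to each other. What this step asks for is two bonds cut and the rest of the bonding shuffled along the same skeleton. How high is the saddle point between the ketone and the two products?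

Each number in a solvent rests on single points at the gas-phase geometries, in electronic energy at B3LYP-D3(BJ)/def2-SVP, and is set against the gas phase; the barrier is counted from the minimum at the reactant end of the path; up to 0.5 kcal/mol counts as about the same. The calculation finds a barrier of 55.7 kcal/mol in the gas phase for this step. With the conductor-like model, acetonitrile raises the barrier by 1.6 kcal/mol; toluene raises it by 0.9 kcal/mol. With SMD, acetonitrile raises the barrier by 3.7 kcal/mol; toluene raises it by 3.1 kcal/mol. For toluene SMD leaves the barrier 2.2 kcal/mol above the conductor-like model's, the larger of the two gaps between the models. The chlorine atoms stay on C4 and C1 on both sides of the arrow. By charge is meant the IAO charge. The labelled atoms are the ring carbons C1, C3, C4, C6 and C7 and the carbonyl oxygen O9, and the bonds that change at them are C7-C3 and C6-C3, which break, C7-C4 and C1-C6, which rise to double bonds, C4-C1, which drops to a single bond, and C3-O9, which goes from a double bond to a triple bond. At the transition state the labelled atoms bear 0.39 e less charge, signs aside, than at the reactant end of the path. Take 100 steps computed alike whose labelled atoms bear over 0.10 e less charge, signs aside, at the transition state: acetonitrile in the conductor-like model lowers the barrier in 31 of them, leaves it about the same in 36 and raises it in 33; this step is among the 33 with the higher barrier; in SMD acetonitrile raises this step's barrier.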